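Start with the drawing: `COC(=O)[C@:5]12[C@@H](C)[C@H](C)[C@H:7]([CH:9]=[CH:1]1)[O:6][C:8]2=O>>COC(=O)[C:5]1=[CH:1][CH:9]=[CH:7][C@@H](C)[C@@H]1C.O=[C:8]=[O:6]`. As drawn, from left to right, this step is a retro-Diels-Alder loss of carbon dioxide from the bicyclic adduct of a 2-pyrone and an alkene.

C5 is a bridgehead carbon with no hydrogen. It carries the methyl ester group and is bonded to C1, to C8 and to a ring carbon that bears a methyl group. C7, the other bridgehead, carries one hydrogen and is bonded to C9, to O6 and to another ring carbon with a methyl group. Three bridges of two atoms each link C5 and C7. The two methyl-bearing carbons, bonded to each other, make up one bridge. C1 and C9, joined by a double bond and each bearing one hydrogen, make up the second. C8 and O6 make up the third: C8 bears a carbonyl oxygen and is bonded to C5, while O6 is bonded to C7.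

Two bonds break, C5-C8 and C7-O6, and this cuts the third bridge out at both ends. C8, its carbonyl oxygen and O6 become carbon dioxide, in which O6-C8 rises to a double bond. The other product is a six-membered ring: C5-C1 rises to a double bond, C9-C7 rises to a double bond, and C1-C9 drops to a single bond. C5 now holds the ester group on a double-bond carbon, and C7 is a double-bond carbon with one hydrogen.

Both barriers count from the reactant at its lowest located minimum, at B3LYP-D3(BJ)/def2-SVP in the gas phase, with geometries and harmonic frequencies of that level; in this class one molecule passes through the saddle point. The zero-point energy is the vibrational energy left at absolute zero; the saddle point's share less the starting point's is added to the electronic barrier. This step has an electronic barrier of 28.9 kcal/mol; with zero-point energy it stands at 26.5 kcal/mol: a correction of -2.4 kcal/mol. Four in five corrections among 413 counted steps of this class fall between -2.7 kcal/mol and -2.4 kcal/mol; the median is -2.6 kcal/mol; the step told here lies at the upper end of that range. Taking 2.6 kcal/mol off the electronic barrier of each of these steps gave the one with zero-point energy to within 0.2 kcal/mol in at least four cases in five: the margin to keep. The rule's answer for this step is 26.3 kcal/mol, the calculated barrier 26.5 kcal/mol; they part by 0.2 kcal/mol: inside the margin.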